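`C[SiH:8](C)[CH2:9]/[CH:4]=[CH:5]/C1OCCO1>>C[SiH:8](C)[C@H:5](C1OCCO1)[CH:4]=[CH2:9]`

`CC(C)C/[CH:5]=[CH:4]/[CH2:9][SiH:8](C)C>>CC(C)C[C@H:5]([CH:4]=[CH2:9])[SiH:8](C)C`

The two reactions drawn here belong to one class: read from left to right, each is a 1,3-silyl shift of an allylsilane.

Same in both: a silicon, Si8, carrying two methyl groups and one hydrogen, sits on the methylene carbon C9, and C9 is attached to C4, which is double-bonded to C5. The bond changes are shared too: Si8-C5 forms and Si8-C9 breaks. C4-C5 drops to a single bond and C9-C4 rises to a double bond. C4 has no bond to Si8 on either side of the arrow.

The one changed group sits on C5, so directly on an atom that gains a bond. In the 1,3-dioxolan-2-yl member, C5 carries a five-membered ring of three carbons and two oxygens, joined through the ring carbon between the two oxygens. In the isobutyl member, C5 carries an open chain: a methylene joined to a carbon with two methyl groups.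

Products: C9 is now a methylene end of a terminal alkene. C5 is a saturated carbon with four different substituents: Si8, C4, one hydrogen, and the ring or the chain, which passes through unchanged.

At 1.0 kcal/mol or less a gap counts as too close to call; one set of geometries, from B3LYP-D3(BJ)/def2-SVP, serves both kinds of energy, and the harmonic frequencies come from there too; the numbers compared are barriers at B3LYP-D3(BJ)/def2-SVP in the gas phase; a barrier means, for both members, the height above the reactant at its lowest located minimum; a zero-point-corrected energy holds the electronic energy and the zero-point energy of the harmonic vibrations.

For the 1,3-dioxolan-2-yl member the barrier in electronic energy is 50.3 kcal/mol, for the isobutyl member it is 51.3 kcal/mol: the two lie 1.0 kcal/mol apart, too close to call.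

The 1,3-dioxolan-2-yl member's barrier stands at 49.1 kcal/mol and the isobutyl member's at 50.2 kcal/mol in the zero-point-corrected energy, a gap of 1.1 kcal/mol with the 1,3-dioxolan-2-yl member as the lower.

With the change of the kind of energy the 1,3-dioxolan-2-yl member's barrier moves by -1.2 kcal/mol and the isobutyl member's by -1.1 kcal/mol; the gap between the two, counted as the isobutyl member's barrier less the 1,3-dioxolan-2-yl member's, changes from +1.0 kcal/mol to +1.1 kcal/mol, by 0.1 kcal/mol.

With 245 pairs of 186 reactions of this class counted, 1.0 kcal/mol is the median size of a barrier's move and 0.1 kcal/mol that of a gap's; eight of ten gaps move by 0.2 kcal/mol or less; of the 158 pairs whose gap is called in electronic energy, the order in the zero-point-corrected energy is the same in 152, the reverse in none and too close to call in 6; this pair is one of those counted.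

When a further pair of the class is taken up, the gap in the zero-point-corrected energy is usually found within 0.2 kcal/mol of the gap in electronic energy; a single barrier is another matter: its median move, 1.0 kcal/mol, is at least twice the gap's, 0.1 kcal/mol; these numbers are on the change of the kind of energy alone, not on how true the harmonic treatment is.

The gap of this pair moves by 0.1 kcal/mol, which lies within the 0.2 kcal/mol that covers eight cases of ten; too close to call in electronic energy, the pair's order is called in the zero-point-corrected energy: the 1,3-dioxolan-2-yl member has the lower barrier.

How often such an estimate holds was counted on some computed cases of the class; for further cases it may hold less often.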